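The bonds that change in `C[C:9]1=[C:3](c2ccccc2F)[C@H:1]2CC[C@@H:5]1[C:2]2=[O:4]>>C[C:9]1=[CH:5]CC[CH:1]=[C:3]1c1ccccc1F.[C-:2]#[O+:4]` are C1-C2 and C5-C2, and both break; no bond forms between atoms that start apart. C2 is the one-atom bridge of the bicyclic ketone, joined to C1 and C5 and double-bonded to O4. C1 and C5 are also linked by two methylene groups and through C3 and C9, which carry the fluorophenyl group and the methyl group. Once C2 leaves with O4 as carbon monoxide, a six-membered ring remains. In this ring of the diene, C3-C9 drops to a single bond, while C1-C3 rises to a double bond and C9-C5 rises to a double bond; in the carbon monoxide, C2-O4 rises to a triple bond. As drawn, from left to right, this step is a cheletropic loss of carbon monoxide from a cyclic ketone to a diene.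

The saddle point and the minima on both sides were optimised at B3LYP-D3(BJ)/def2-SVP, and each further level is a single point on those geometries. How high is the barrier, and how far does the number differ from level to level? What does the reaction energy come to on each of them?

Unless something else is named, an energy here is an electronic energy at B3LYP-D3(BJ)/def2-SVP in the gas phase and a barrier is counted from the reactant at its lowest located minimum. The step starts with a 36.5 kcal/mol barrier in electronic energy above the reactant at its lowest located minimum at B3LYP-D3(BJ)/def2-SVP in the gas phase. A change of basis set leads to a 35.3 kcal/mol barrier in electronic energy above the reactant at its lowest located minimum at B3LYP-D3(BJ)/6-31G(d)//B3LYP-D3(BJ)/def2-SVP in the gas phase. A third level brings a 37.7 kcal/mol barrier in electronic energy above the reactant at its lowest located minimum at B3LYP/def2-SVP//B3LYP-D3(BJ)/def2-SVP in the gas phase. A fourth brings a 36.5 kcal/mol barrier in electronic energy above the reactant at its lowest located minimum at B3LYP/6-31G(d)//B3LYP-D3(BJ)/def2-SVP in the gas phase. Of the remaining two levels, one yields a 44.3 kcal/mol barrier in electronic energy above the reactant at its lowest located minimum at ωB97X-D/def2-SVP//B3LYP-D3(BJ)/def2-SVP in the gas phase. The other yields a 39.6 kcal/mol barrier in electronic energy above the reactant at its lowest located minimum at ωB97M-V/def2-TZVP//B3LYP-D3(BJ)/def2-SVP in the gas phase.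

Now the two sides of the step, ketone against diene and carbon monoxide. The calculation starts here from a reaction energy of 14.1 kcal/mol in electronic energy between the separate, relaxed molecules of the two sides at B3LYP-D3(BJ)/def2-SVP in the gas phase. The same order of levels continues with a reaction energy of 14.4 kcal/mol in electronic energy between the separate, relaxed molecules of the two sides at B3LYP-D3(BJ)/6-31G(d)//B3LYP-D3(BJ)/def2-SVP in the gas phase. Next stands a reaction energy of 10.1 kcal/mol in electronic energy between the separate, relaxed molecules of the two sides at B3LYP/def2-SVP//B3LYP-D3(BJ)/def2-SVP in the gas phase. The fourth entry is a reaction energy of 10.3 kcal/mol in electronic energy between the separate, relaxed molecules of the two sides at B3LYP/6-31G(d)//B3LYP-D3(BJ)/def2-SVP in the gas phase. The fifth is a reaction energy of 17.9 kcal/mol in electronic energy between the separate, relaxed molecules of the two sides at ωB97X-D/def2-SVP//B3LYP-D3(BJ)/def2-SVP in the gas phase. The sixth is a reaction energy of 10.2 kcal/mol in electronic energy between the separate, relaxed molecules of the two sides at ωB97M-V/def2-TZVP//B3LYP-D3(BJ)/def2-SVP in the gas phase.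

How far does each barrier lie from the one at the level of the geometry? Taking the levels in the same order, going from B3LYP-D3(BJ)/def2-SVP to B3LYP-D3(BJ)/6-31G(d)//B3LYP-D3(BJ)/def2-SVP, in electronic energy in the gas phase, lowers the barrier, counted from the reactant at its lowest located minimum, by 1.2 kcal/mol. For the third level, going from B3LYP-D3(BJ)/def2-SVP to B3LYP/def2-SVP//B3LYP-D3(BJ)/def2-SVP, in electronic energy in the gas phase, raises the barrier, counted from the reactant at its lowest located minimum, by 1.2 kcal/mol. For the fourth, going from B3LYP-D3(BJ)/def2-SVP to B3LYP/6-31G(d)//B3LYP-D3(BJ)/def2-SVP, in electronic energy in the gas phase, moves the barrier, counted from the reactant at its lowest located minimum, by 0.0 kcal/mol: the two values count as about the same. For the fifth, going from B3LYP-D3(BJ)/def2-SVP to ωB97X-D/def2-SVP//B3LYP-D3(BJ)/def2-SVP, in electronic energy in the gas phase, raises the barrier, counted from the reactant at its lowest located minimum, by 7.8 kcal/mol. For the sixth, going from B3LYP-D3(BJ)/def2-SVP to ωB97M-V/def2-TZVP//B3LYP-D3(BJ)/def2-SVP, in electronic energy in the gas phase, raises the barrier, counted from the reactant at its lowest located minimum, by 3.1 kcal/mol.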